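`C[C:7]#[N+:1][CH-:5][C:8](F)=[CH2:4]`

A methyl group sits on C7, a fluorine sits on C8, one hydrogen sits on C5, and C4 is a methylene end: `C[C:7]#[N+:1][CH-:5][C:8](F)=[CH2:4]>>C[C:7]1=[N:1][CH:5]=[C:8](F)[CH2:4]1`. The step drawn here, read from left to right, is a 1,5-electrocyclisation of a C-vinyl nitrile ylide.

Take the reactant, `[CH2:4]=[C:8](F)[CH-:5][N+:1]#[C:7]C`, from left to right. The methyl group is attached to C7, and C7 is tied to N1 by a triple bond. N1 carries the formal positive charge. A single bond runs from N1 to C5, and C5 carries the formal negative charge along with its hydrogen. C5 is singly bonded to C8, and C8 is doubly bonded to C4. This is an open chain of five heavy atoms, with C7 at one end and C4 at the other, so joining those two ends closes a ring. The methyl group stands on one end of the chain, and the fluorine stands one atom in from the other end.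

One bond forms, C7-C4, between the two ends of the chain. C7-N1 goes from a triple bond to a double bond. C8-C4 drops to a single bond. C5-C8 rises to a double bond.

The product, `C[C:7]1=[N:1][CH:5]=[C:8](F)[CH2:4]1`, is a neutral five-membered ring. C7 now bears the methyl group, its double bond to N1 and the new bond to C4. C4 is a methylene group within the ring, and the fluorine on C8 stands on the new double bond to C5.

Both barriers are electronic energies in the gas phase, counted from the reactant at its lowest located minimum, on geometries from B3LYP-D3(BJ)/def2-SVP. 15.2 kcal/mol at B3LYP-D3(BJ)/def2-SVP, 14.6 kcal/mol at B3LYP-D3(BJ)/def2-TZVP: this step's barrier moves by -0.6 kcal/mol between the two. Its class, 39 steps computed alike, has a median of -0.7 kcal/mol for that change, with eight of ten from -1.1 kcal/mol to -0.5 kcal/mol: this step lies inside that span. The barrier at B3LYP-D3(BJ)/def2-SVP with the class's median added came within 0.4 kcal/mol of the barrier at B3LYP-D3(BJ)/def2-TZVP in eight of ten or more of these steps: allow for as much on a next step of the class. For this step the sum is 14.5 kcal/mol and the barrier at B3LYP-D3(BJ)/def2-TZVP 14.6 kcal/mol: 0.1 kcal/mol apart, within the allowance; taken as it is, the barrier at B3LYP-D3(BJ)/def2-SVP misses that at B3LYP-D3(BJ)/def2-TZVP by 0.6 kcal/mol; this step is one of the 39 steps counted.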